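The forecaster could see two drawn structures and the list of bonds that change, and it could see no number of any calculation. The reactant is `C/[N:1]=[C:7](\C)[O:5][c:3]1ccc(C(=O)C(F)(F)F)cc1` and the product is `C[C:7](=[O:5])[N:1](C)[c:3]1ccc(C(=O)C(F)(F)F)cc1`. In the reactant the ring carbon C3 is bound to O5, O5 is bound to C7, and C7 carries a double bond to N1, which bears a methyl group. C7 bears a methyl group of its own. Para to C3 the ring carries a trifluoroacetyl group, and that group stands unchanged on both sides. C3-N1 forms and C3-O5 breaks, so the ring passes from oxygen to nitrogen. O5-C7 rises to a double bond, and C7-N1 drops to a single bond.

The drawings leave the real questions open. How high is the climb? How long are the two bonds at C3 at the saddle point? Where does that point lie between the two ends? A forecast has to start from the drawings alone.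

The forecaster pictured C3 moving from O5 to N1 across a cyclic arrangement of N1, C7, O5 and C3. It reasoned that the attack on C3 would place negative charge in the ring. It argued that the trifluoroacetyl group should take up that charge and lower the barrier. The forecaster judged that the tight cyclic geometry would work against that help. It expected the energy released on reaching the amide to pull the transition state toward the reactant side. Against that pull, it expected the tight cycle to force the two partial bonds to similar lengths, with C3-N1 a little longer than C3-O5. The forecaster concluded that the transition state would be central.

What has to be settled before anything else? A sceptic asks whether there is one event to describe or several. The calculation locates a transition state with a single imaginary frequency of 493i cm-1, and the path has a single stage.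

Next comes the height of the climb, and before any height can be named, the terms need fixing: unless something else is named, an energy here is an electronic energy at ωB97M-V/def2-TZVP on geometries from B3LYP-D3(BJ)/def2-SVP in the gas phase, and a barrier is counted from the reactant at its lowest located minimum. The calculation finds a barrier in electronic energy above the reactant at its lowest located minimum at ωB97M-V/def2-TZVP//B3LYP-D3(BJ)/def2-SVP in the gas phase that comes to 34.0 kcal/mol. The blind forecast of 38.0 kcal/mol for the barrier in electronic energy above the reactant at its lowest located minimum at ωB97M-V/def2-TZVP//B3LYP-D3(BJ)/def2-SVP in the gas phase came out 4.0 kcal/mol too high.

What separates the two ends of the step? The step comes with a -18.6 kcal/mol reaction energy in electronic energy between the separate, relaxed molecules of the two sides at ωB97M-V/def2-TZVP//B3LYP-D3(BJ)/def2-SVP in the gas phase.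

Now the geometry, one contact at a time. Take the oxygen side: the optimised structures have C3-O5 at 1.37 Å at the reactant end of the path and C3-O5 at 1.61 Å at the transition state. The forecast of 1.90 Å for C3-O5 came out 0.29 Å too long. Then the nitrogen side: the computed path has C3-N1 at 1.42 Å at the product end of the path and C3-N1 at 1.76 Å at the transition state. The forecast of 1.95 Å for C3-N1 came out 0.19 Å too long.

Lengths give the positions of atoms and nothing about the electrons between them. The next questions concern those electrons, and they need terms of their own: the bond orders are of Wiberg's kind, in the IAO basis and the charges are IAO charges, at B3LYP-D3(BJ)/def2-SVP. What do the two contacts at C3 carry? The calculation has a bond order of 0.56 for C3-N1 at the transition state beside a bond order of 0.67 for C3-O5. And the pair of bonds at C7? There the saddle point shows a bond order of 1.23 for O5-C7 and a bond order of 1.57 for C7-N1.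

How far has each contact at C3 come on its way? C3-N1 has covered 52% of the way to its product bond order, while C3-O5 has covered 35% of the way to its product bond order. The two forming and breaking bonds have made 44% of their change in bond order on average. Setting the changes side by side yields a synchronicity of 0.80 at the transition state.

Does the motion at the saddle point tell the same thing as the bond orders? That has to be read from the imaginary mode itself. C3-N1 makes up 58% of the stretching of the two forming and breaking bonds in the imaginary mode, and C3-O5 makes up 42% of the stretching of the two forming and breaking bonds in the imaginary mode.

What happens to the charges of the three atoms involved? Each one has to be read at both places on the path. At the nitrogen the calculation has a charge of -0.32 e on N1 at the reactant end of the path, then a charge of -0.19 e on N1 at the transition state. At the oxygen there is a charge of -0.31 e on O5 at the reactant end of the path, then a charge of -0.36 e on O5 at the transition state. At the ring carbon there is a charge of 0.23 e on C3 at the reactant end of the path, then a charge of 0.27 e on C3 at the transition state.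

One question remains, the look of the saddle point as a whole. At the transition state, C3-N1 is further along than C3-O5. As to its place on the path, the blind forecast that the transition state would be central holds: the transition state is central.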